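`[RhH2+:1]<-1<-2(<-[P:8](C)(c3ccccc3[P:6]2(C)C)C)(<-[CH2:4]=[CH:7]1[C@@H]1CC(=N[O:3]1)NC(/C(=N/OC)C#N)=O)<-[OH:2]C`

The organic partner is a dihydroisoxazole ring bound side-on to Rh1 through its vinyl group, C4-C7, which sits on the ring carbon beside O3; the imine carbon of the ring carries an amide nitrogen, and the acyl end bears a methoxyimino carbon with a cyano group. The step is `[RhH2+:1]<-1<-2(<-[P:8](C)(c3ccccc3[P:6]2(C)C)C)(<-[CH2:4]=[CH:7]1[C@@H]1CC(=N[O:3]1)NC(/C(=N/OC)C#N)=O)<-[OH:2]C>>[RhH+:1]<-1([C@@H:7]([CH3:4])[C@@H]2CC(=N[O:3]2)NC(=O)/C(=N/OC)C#N)(<-[OH:2]C)<-[P:8](C)(c2c([P:6]1(C)C)cccc2)C`. The step is a hydride shift from a cationic rhodium dihydride to the end carbon of a bound alkene. At the start Rh1 bears bis(dimethylphosphino)benzene and methanol. The source of both geometries and energies is the neural network potential OrbMol v2. The whole holds one positive charge, with no counterion.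

A blind forecast saw the structures, the kind of step and a remark on the starting form, and no number. The forecaster took Rh1 for an electron-poor centre whose hydride H1 was primed by the surrounding ligands, and reasoned that the compact, rigid chelate kept the alkene near the metal-hydrogen bond. A short shift of H1 onto C4 through a tight cyclic arrangement therefore seemed easy, with a small barrier, raised a little by crowding at the secondary carbon C7. The methanol hydrogen H2 was thought likely to keep a stabilising contact with O3 at both ends. The product gained a carbon-hydrogen bond and a metal-carbon bond but lost the alkene hold and a metal-hydrogen bond, and an agostic contact or a ring heteroatom was expected to partly fill the open site, leaving the net change moderately downhill. The saddle point was pictured as fairly early, with the metal-hydrogen bond only a little stretched.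

The alkene starts lined up with the bond from Rh1 to H1, so no turn is in the barrier. C4-H1 forms, and Rh1-H1 and Rh1-C4 pass into an agostic contact. Rh1-H1 goes from 1.58 Å in the first minimum to 1.62 Å in the transition structure and to 1.84 Å in the second minimum. On Rh1-H1 at the saddle the forecaster named 1.66 Å, which is 0.04 Å too long. Rh1-C4 measures 2.24 Å at the transition state, against 2.27 Å in the first minimum and 2.31 Å in the second minimum. C4-H1 is 1.19 Å in the second minimum, and the saddle-point length of C4-H1 is left out, as the method fixes it less well. At the end H1 and C4 are held by Rh1 in an agostic contact that is not drawn. At the saddle point C7-C4 reads 1.42 Å; it is 1.38 Å in the first minimum and 1.50 Å in the second minimum, and Rh1-C7 is 2.18 Å in the transition structure and 2.10 Å in the second minimum. Rh1-P6 goes from 2.36 Å through 2.33 Å in the transition structure to 2.23 Å, while in the first minimum Rh1-P8 is 2.24 Å, at the transition state 2.28 Å, in the second minimum 2.33 Å. H2···O3 runs from 1.8 Å in the first minimum to 1.7 Å at the transition state and to 1.7 Å in the second minimum.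

OrbMol v2 aims to copy ωB97M-V/def2-TZVPD, and a small network trained at that level on similar steps corrected its electronic energies. Zero-point energy is left out of the electronic energies, and a hydrogen moves in this step. Barriers start from the starting minimum, in gas-phase electronic energy. The path passes through a saddle point 2.3 kcal/mol above the start. One initial conformer underlies the barrier. For the barrier the guess was 6.0 kcal/mol, 3.7 kcal/mol too high. The step ends 3.7 kcal/mol below its start, and a return barrier of 6.0 kcal/mol remains. The forecast of -7.0 kcal/mol for the end minus the start was 3.3 kcal/mol too low. In one direction, forward or back, the barrier lies near the method's error. Forms with the ligands rearranged were not computed. Just this one step of the cycle was calculated.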